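Groups on the two ketenes, to start. `O=[C:3]=[CH2:9]` is the parent ketene: its terminal carbon C9 carries two hydrogens, and next to it stands the central carbon C3, which carries the oxygen. `CC(F)=[C:2]=[O:6]` is the substituted ketene: its central carbon C2 holds the oxygen O6, and the carbon next to C2 carries a methyl group and a fluorine. Both substituents stand one carbon away from C2, on an atom with no label. The product as drawn is `C/C(F)=[C:2]1/[CH2:9][C:3](=O)[O:6]1`. That structure holds a four-membered ring with one oxygen in it and a carbonyl group on the ring.

Walk round the ring: C2 is bonded to C9 and to O6, O6 to C3, and C3 to C9. C9 still carries its two hydrogens and is now the ring's methylene group. C3 keeps the oxygen it started with, drawn as the carbonyl oxygen outside the ring. C2 keeps its double bond to the carbon with the methyl group and the fluorine, and that double bond now stands outside the ring. O6 started at the end of the substituted ketene and now stands in the ring between C2 and C3.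

Bookkeeping next. Two bonds form, each between the two ketenes: C9-C2 forms, and C3-O6 forms. Each ketene gives up one of the double bonds at its central carbon: C9-C3 drops to a single bond, and C2-O6 drops to a single bond. Each central carbon gets a new neighbour from the other ketene: C2 gains C9, and C3 gains O6.

How high is the climb to the saddle point that connects these two ketenes with the product?

Energies are electronic, at B3LYP-D3(BJ)/def2-SVP; the barrier is counted from the complex of the two partners; each number in a solvent rests on single points at the gas-phase geometries and is set against the gas phase; 0.5 kcal/mol or less counts as about the same. For this pair the calculation finds a barrier of 12.1 kcal/mol in the gas phase. Acetonitrile lowers the barrier by 6.9 kcal/mol in the conductor-like model and lowers it by 7.3 kcal/mol in SMD. Toluene lowers the barrier by 3.6 kcal/mol in the conductor-like model and lowers it by 3.8 kcal/mol in SMD. In the conductor-like model the barrier comes out 3.3 kcal/mol lower in acetonitrile than in toluene. Charges are IAO charges. The labelled atoms are the methylene carbon C9 and the central carbon C3 of the parent ketene and the central carbon C2 and the oxygen O6 of the substituted ketene; C9-C2 and C3-O6 form, C9-C3 drops to a single bond, and C2-O6 drops to a single bond. Signs aside, the labelled atoms bear about as much charge at the transition state as at the reactant end of the path. Of every 100 steps computed alike whose labelled atoms bear about as much charge, signs aside, at the transition state, acetonitrile in the conductor-like model lowers the barrier in 55, leaves it about the same in 33 and raises it in 12: this step is one of the 55 with the lower barrier; in SMD acetonitrile lowers this step's barrier.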